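Hydroxymethyl member: `CC[C:7](C)=[N+:6]=[N-:8].OC[C:2]#[CH:3]>>CC[C@:7]1(C)[N:6]=[N:8][C:2](CO)=[CH:3]1`

Methyl member: `CC[C:7](C)=[N+:6]=[N-:8].C[C:2]#[CH:3]>>CC[C@@:7]1(C)[N:6]=[N:8][C:2](C)=[CH:3]1`

Each of the two reactions drawn here, read from left to right, is a 1,3-dipolar cycloaddition of a diazo compound to an alkyne.

The one change between the two structures is the group on C2 of the alkyne: the hydroxymethyl member carries a hydroxymethyl group there, a methylene with a hydroxyl on it, and the methyl member carries a methyl group. The alkyne of the hydroxymethyl member is propargyl alcohol, and that of the methyl member is propyne. In each, C2 and C3 are joined by a triple bond, and C3 is the terminal carbon, with one hydrogen. The other molecule is the same diazo compound in both members. Its C7 carries a methyl and an ethyl group and is doubly bonded to N6, which bears the positive charge; N6 is doubly bonded to N8, the end nitrogen, which bears the negative charge. In both reactions two bonds form: C7-C3 and N8-C2. No bond breaks as drawn. C7-N6 drops to a single bond, and C3-C2 drops to a double bond. The changed group sits directly on a reacting atom, C2, the carbon that takes up the new bond to N8. Each product is a ring of five atoms, C7, N6, N8, C2 and C3, with N6 and N8 doubly bonded. C7 keeps its methyl and ethyl groups, and the varied group stays on C2.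

The energies in both media rest on the geometries optimised in the gas phase; a barrier means, for both members, the height above the separated molecules; no lower barrier is named where the two lie within 1.0 kcal/mol; all barriers here are electronic energies from one level, B3LYP-D3(BJ)/def2-SVP.

For the hydroxymethyl member the barrier in the gas phase is 5.0 kcal/mol, for the methyl member it is 10.3 kcal/mol: the two lie 5.3 kcal/mol apart, and the hydroxymethyl member has the lower barrier.

In a conductor-like polarizable continuum model of toluene the barrier is 6.3 kcal/mol for the hydroxymethyl member and 11.2 kcal/mol for the methyl member: the hydroxymethyl member has the lower barrier, by 4.9 kcal/mol.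

From the gas phase to the conductor-like model of toluene the hydroxymethyl member's barrier moves by +1.3 kcal/mol and the methyl member's by +0.9 kcal/mol; the gap between the two, counted as the methyl member's barrier less the hydroxymethyl member's, changes from +5.3 kcal/mol to +4.9 kcal/mol, by 0.4 kcal/mol.

Across 326 counted pairs of 312 reactions in this class, by size, the median move is 0.9 kcal/mol for a barrier and 0.3 kcal/mol for a gap, and eight gaps of ten move by 0.7 kcal/mol or less; where the gap is called in the gas phase, in 225 pairs, the order holds in the conductor-like model of toluene in 211, turns in none and is too close to call in 14; the count takes in this pair too.

When a further pair of the class is taken up, the gap in the gas phase carries over to the conductor-like model of toluene as it is, within 0.7 kcal/mol in eight cases of ten; the barriers themselves move at least twice as far: 0.9 kcal/mol in the median against 0.3 kcal/mol; these numbers are on the change of medium alone, not on how true the continuum model is.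

For this pair the gap's move is 0.4 kcal/mol: within the 0.7 kcal/mol that covers eight cases of ten; the pair's order holds: the hydroxymethyl member has the lower barrier in the gas phase and in the conductor-like model of toluene.

How often such an estimate holds was counted on some computed cases of the class; for further cases it may hold less often.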